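Let us start with what the board shows while nobody has computed anything. `C#Cc1cccc(F)c1` is a terminal alkyne, and its two ends carry different things. With labels it is `Fc1cccc([C:1]#[CH:6])c1`: C1 bears the ring, with its fluorine in the meta position, and C6 bears a hydrogen. The partner is `[N-:8]=[N+:3]=[O:5]`, a chain of three atoms: N8 at one end with a formal negative charge, N3 in the middle with a formal positive charge, and O5 at the other end.

Each end of that chain can go to either alkyne carbon, and that gives us a fork. One branch is drawn as `[N-:8]=[N+:3]=[O:5].Fc1cccc([C:1]#[CH:6])c1>>Fc1cccc(-[c:1]2[n:8][n:3][o:5][cH:6]2)c1`. Here N8-C1 and O5-C6 are the new bonds, with the substituted carbon at nitrogen, and the product is `Fc1cccc(-c2conn2)c1`. The other branch is drawn as `[N-:8]=[N+:3]=[O:5].Fc1cccc([C:1]#[CH:6])c1>>Fc1cccc(-[c:1]2[o:5][n:3][n:8][cH:6]2)c1`. Here O5-C1 and N8-C6 are the new bonds, with the substituted carbon at oxygen, and the product is `Fc1cccc(-c2cnno2)c1`. Each branch closes a five-membered ring from the same five atoms. All that differs on the board is which end of the chain is bonded to which carbon.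

What would one say from the structures alone? The forecaster reasoned that O5 would be the electrophilic end of the chain and that N8 would be the nucleophilic one, which is probably mistaken: in nitrous oxide the terminal nitrogen is usually the electrophilic end and the oxygen the nucleophilic one. The forecaster thought that C6 would be the more exposed and more nucleophilic alkyne carbon. It reasoned that C1 would be the carbon best able to stabilise a partly charge-separated transition state through the ring. The forecaster expected that O5 would bond to C6 and that N8 would go to C1. On that reasoning, the reverse pairing would put oxygen on the carbon least willing to donate. The forecaster expected that the substituted carbon at nitrogen path would have the lower barrier.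

Let us fix our terms: here the level is ωB97M-V/def2-TZVP//B3LYP-D3(BJ)/def2-SVP in the gas phase, energies are told in electronic energy and a barrier is measured from the separated molecules, save where something else is named. The blind forecast that the substituted carbon at nitrogen path would have the lower barrier does not hold: the barrier in electronic energy above the separated molecules at ωB97M-V/def2-TZVP//B3LYP-D3(BJ)/def2-SVP in the gas phase on the substituted carbon at oxygen path, 29.0 kcal/mol, and that on the substituted carbon at nitrogen path, 29.9 kcal/mol, are about the same.

Now we walk each path to its saddle point. On both, the reacting atoms form a ring of five atoms at the transition state. We need a yardstick for the new bonds: by bond order is meant the Wiberg bond order in the IAO basis, at B3LYP-D3(BJ)/def2-SVP.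

Take the path with the substituted carbon at nitrogen. There O5-C6 stands at 25% of its change in bond order at the transition state of the substituted carbon at nitrogen path, and N8-C1 stands at 29% of its change in bond order. Read side by side, at the transition state of the substituted carbon at nitrogen path, N8-C1 and O5-C6 are about equally far along. On average the two forming bonds stand at 27% of their change in bond order at the transition state of the substituted carbon at nitrogen path. That structure shows a synchronicity of 0.92 at the transition state of the substituted carbon at nitrogen path.

Now we turn to the path with the substituted carbon at oxygen, where O5 meets C1 and N8 meets C6. On this path O5-C1 stands at 21% of its change in bond order at the transition state of the substituted carbon at oxygen path, and N8-C6 stands at 32% of its change in bond order. On average the two forming bonds stand at 26% of their change in bond order. This structure has a synchronicity of 0.80 at the transition state of the substituted carbon at oxygen path.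

Where does that leave the fork? The barrier in electronic energy above the separated molecules at ωB97M-V/def2-TZVP//B3LYP-D3(BJ)/def2-SVP in the gas phase of the substituted carbon at nitrogen path and that of the substituted carbon at oxygen path lie 0.9 kcal/mol apart, which counts as about the same. The substituted carbon at oxygen path and the substituted carbon at nitrogen path lie too close to name a winner.

What sets the two saddle points apart? We take one question at a time. How much of the change in the new bonds has been made at each? The mean share of their change in bond order that the two forming bonds have made at the transition state of the substituted carbon at oxygen path, 26%, and that at the transition state of the substituted carbon at nitrogen path, 27%, are about the same. Where do they stand on their paths? The transition state is early in both paths. How evenly do the two new bonds share the work on each path? The synchronicity at the transition state of the substituted carbon at nitrogen path, 0.92, is larger than that at the transition state of the substituted carbon at oxygen path, 0.80.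

Looking across to the two rings, the reaction energy in electronic energy between the separate, relaxed molecules of the two sides at ωB97M-V/def2-TZVP//B3LYP-D3(BJ)/def2-SVP in the gas phase on the substituted carbon at oxygen path, -46.0 kcal/mol, and that on the substituted carbon at nitrogen path, -45.0 kcal/mol, are about the same. We finish with a second pair of barriers: the barrier in electronic energy above the separated molecules at B3LYP-D3(BJ)/def2-SVP in the gas phase on the substituted carbon at oxygen path, 23.3 kcal/mol, is lower than that on the substituted carbon at nitrogen path, 24.5 kcal/mol.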